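`O=[C:7]1[CH2:4][C@@:3](c2ccncc2)(C(F)(F)F)[O:9]1`

Two groups sit on the reacting atom C3, a trifluoromethyl group and a pyridine ring joined through the carbon para to its nitrogen, in the step `O=[C:7]1[CH2:4][C@@:3](c2ccncc2)(C(F)(F)F)[O:9]1>>O=[C:7]=[O:9].FC(F)(F)[C:3](c1ccncc1)=[CH2:4]`. As drawn, from left to right, this step is a loss of carbon dioxide from a beta-lactone ([2+2] cycloreversion to an alkene). The reactant `O=[C:7]1[CH2:4][C@@:3](c2ccncc2)(C(F)(F)F)[O:9]1` holds a ring of four atoms, which runs from C3 through C4 to C7, on to O9 and back to C3. C7 is the carbonyl carbon of the lactone: it carries an exocyclic oxygen by a double bond, and O9 is its single-bonded ring oxygen. C4 is a methylene group with two hydrogens. C3 bears no hydrogen; it is the stereocentre of the reactant, drawn with a defined configuration. Two ring bonds break, C4-C7 and C3-O9, and these two bonds share no atom. C4-C3 rises to a double bond. O9-C7 also rises to a double bond. One product, `O=[C:7]=[O:9]`, is carbon dioxide, built from C7, O9 and the carbonyl oxygen of the lactone. The other product, `FC(F)(F)[C:3](c1ccncc1)=[CH2:4]`, is an alkene with a methylene end at C4, and it has no stereocentre. Each barrier stands above the reactant at its lowest located minimum; barriers are told in electronic energy, at B3LYP-D3(BJ)/def2-SVP; the geometries are those optimised in the gas phase, and a solvent model enters by single-point energies on them. For this step a barrier of 40.1 kcal/mol in the gas phase stands beside one of 39.7 kcal/mol in a conductor-like polarizable continuum model of toluene; the shift with the change of medium is -0.4 kcal/mol. With 172 steps of this class counted, the median shift of the barrier is -2.1 kcal/mol; eight of ten lie between -3.5 kcal/mol and -0.3 kcal/mol; this step belongs to those counted and lies within that span. For a further step that belongs to this class, the estimate of the barrier in the conductor-like model of toluene is the value in the gas phase less 2.1 kcal/mol; the margin that goes with the estimate is 1.8 kcal/mol, the span's greatest distance from the median; what the margin covers is the shift's spread among the counted steps, not a model's error; at 1.8 kcal/mol the margin is over half of the median's 2.1 kcal/mol: the rule says which way the barrier shifts rather than how far. Taking this step as the case, 40.1 kcal/mol less 2.1 kcal/mol is 38.0 kcal/mol; in the conductor-like model of toluene the calculation finds 39.7 kcal/mol, and that leaves 1.7 kcal/mol, inside the margin; with nothing taken off the gap would be 0.4 kcal/mol: on this step the rule does worse than leaving the barrier as it is.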